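Bonds to make and break in `CO[B:3](OC)[CH2:4]/[CH:7]=[CH:5]/c1cccc(F)c1>>CO[B:3](OC)[C@@H:5](c1cccc(F)c1)[CH:7]=[CH2:4]`: B3-C5 has to form and B3-C4 has to break. As drawn, from left to right, this step is a 1,3-borotropic shift of an allylboron compound.

Start with the reactant. Boron B3 carries two methoxy groups, each bound through its oxygen, and its third substituent is the methylene carbon C4. B3 is three-coordinate, and no atom in the molecule has a formal charge. C4 bears two hydrogens and is joined to B3 and C7. C7 is joined by a double bond to C5, and each of these two carbons carries one hydrogen. That double bond is drawn trans, with C4 on C7 and the aryl ring on C5 on opposite sides. The aryl ring is a phenyl ring with a fluorine meta to its point of attachment, and it stands on C5 on both sides of the arrow. The methoxy groups likewise stay on B3.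

The atoms in play are therefore B3, C4, C7 and C5, an open chain with boron at one end and the aryl-bearing carbon at the other. In the same step, C4-C7 rises to a double bond and C7-C5 drops to a single bond.

The product has a terminal vinyl group, with C7 double-bonded to the methylene end C4. C5 now bears B3, the aryl ring, C7 and one hydrogen, and it is a stereocentre, drawn with one defined configuration.

On geometries from B3LYP-D3(BJ)/def2-SVP throughout: electronic energies in the gas phase, with barriers from the reactant at its lowest located minimum. At M06-2X/def2-TZVP this step's barrier is 40.0 kcal/mol, at ωB97M-V/def2-TZVP 41.5 kcal/mol: a move by +1.5 kcal/mol. Among the 49 steps of its class computed alike the median move is +1.6 kcal/mol; between +1.3 kcal/mol and +1.7 kcal/mol lie eight of ten: this step lies inside that span. In eight of ten or more of these steps the class's median, added to the barrier at M06-2X/def2-TZVP, gave the barrier at ωB97M-V/def2-TZVP to within 0.3 kcal/mol: on a next step of the class computed alike allow for that much. For this step too the sum came within the allowance: 41.6 kcal/mol, 0.1 kcal/mol from its barrier at ωB97M-V/def2-TZVP; taken as it is, the barrier at M06-2X/def2-TZVP misses that at ωB97M-V/def2-TZVP by 1.5 kcal/mol; this step is one of the 49 steps counted.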